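How high a barrier stands between the two species on the left of our board and the two on the right? `c1c(ccnc1)C(=O)NN1C(=O)C[CH2:5][S:7][C@H]1c1ccc(cc1)O.c1cccc2c1C([N:1]([O:8])C2=O)=O>>c1(ccc([C@@H]2[S:7][CH:5]CC(N2NC(=O)c2ccncc2)=O)cc1)O.c1c2C([N:1](C(c2ccc1)=O)[OH:8])=O`

This is a hydrogen atom transfer to the phthalimide N-oxyl radical.

Let us read the left side slowly. The substrate has a six-membered ring of one nitrogen, four carbons and one sulfur. The ring nitrogen carries an amide nitrogen, and the carbonyl of that amide is bonded to a pyridine ring. A hydroxyphenyl group sits on the ring carbon between the ring nitrogen and the sulfur. C5 is a methylene carbon of the ring, bonded to S7, and H5 is one of its two hydrogens. The phthalimide oxyl carries O8 on N1, and N1 stands between two carbonyl groups.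

On the right, C5 bears one hydrogen and an unpaired electron, with S7 bonded to it, and O8 is a hydroxyl oxygen on N1 that holds the former H5. So H5-O8 forms and C5-H5 breaks.

What do we ask of the transition state? How far is H5 from each of its two heavy neighbours there? And C5-S7 and N1-O8 are drawn single on both sides, so what do their distances do from picture to picture?

The optimised saddle point has an H5-O8 separation of 1.25 Å and C5-H5 at 1.31 Å at the transition state. For scale, we write beside these a C5-H5 distance of 1.09 Å at the start of the path and an H5-O8 distance of 0.98 Å at the end of the path.

Now the sulfur neighbour of C5. For C5-S7, the three pictures give C5-S7 measuring 1.83 Å at the path's reactant end, a C5-S7 distance of 1.74 Å in the transition state and a C5-S7 distance of 1.71 Å at the product end of the path.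

On the oxyl side, N1-O8 shows an N1-O8 length of 1.25 Å in the path's first minimum, an N1-O8 distance of 1.32 Å at the transition state and an N1-O8 distance of 1.36 Å at the path's end.

That brings us back to our opening question. For the energies, counting starts at the complex of both partners, with gas-phase electronic energy.

The structures and energies stem from OrbMol v2 (a neural network potential). The potential imitates ωB97M-V with def2-TZVPD. The electronic energies were corrected by a small network taught on related steps at the potential's target DFT level.

The climb comes out as a 19.0 kcal/mol barrier. The start is one located arrangement of the partners, in one conformer, which need not be the lowest.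

And where does the step finish? The calculation closes it with an 8.5 kcal/mol reaction energy, from the first minimum to the last, where the products remain together as one complex. Zero-point energy is left out of the electronic energies, and a hydrogen moves in this step. Not drawn is a hydrogen bond at all three points, from a hydrogen on nitrogen that stays on its atom to a carbonyl oxygen (two bonds from N1).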